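How high is the barrier when this azide meets this alkyne, and what exactly does that number mean?

Look first at the drawing: `COC(=O)[N:5]=[N+:1]=[N-:3].COC(OC)[C:4]#[C:2]C>>COC(=O)[n:5]1[n:1][n:3][c:2](C)[c:4]1C(OC)OC`. On the azide, N5 carries the methoxycarbonyl group, N3 is the terminal nitrogen, and N1 stands between them. On the alkyne, C4 bears the dimethoxymethyl group and C2 bears a methyl group. Two bonds form, N5-C4 and N3-C2. The drawn product holds a five-membered ring.

As drawn, from left to right, this step is a 1,3-dipolar cycloaddition of an azide to an alkyne.

Now let us reason from the structures. The forecaster reasoned that the alkyne's frontier orbitals would sit near those of a plain dialkylacetylene. The forecaster judged that the ester group on N5 would make the azide a somewhat better electrophilic partner, but it expected the orbital gap to stay large. The forecaster expected substitution at both alkyne carbons to push the barrier slightly above a terminal-alkyne case. The forecaster expected the two new sigma bonds and the new ring to make the step strongly downhill, and it reasoned that the ester on N5 would trim that release somewhat.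

One saddle point can be quoted as several numbers, all of them correct. Each number needs its setting. The setting, unless another is named: electronic energy, ωB97M-V/def2-TZVP//B3LYP-D3(BJ)/def2-SVP, the gas phase, with a barrier measured from the separated molecules.

On the height of the climb, the blind forecast of 24.0 kcal/mol for the barrier in electronic energy above the separated molecules at ωB97M-V/def2-TZVP//B3LYP-D3(BJ)/def2-SVP in the gas phase came out 3.9 kcal/mol too high. The calculation gives a barrier of 20.1 kcal/mol in electronic energy above the separated molecules at ωB97M-V/def2-TZVP//B3LYP-D3(BJ)/def2-SVP in the gas phase.

Now keep the geometries and change the method. The barrier in electronic energy above the separated molecules in the gas phase, always with the saddle point and the minima on both sides as optimised at B3LYP-D3(BJ)/def2-SVP, comes to 12.4 kcal/mol at B3LYP-D3(BJ)/def2-SVP, 13.2 kcal/mol at PBE0-D3(BJ)/def2-SVP, 20.1 kcal/mol at ωB97X-D/6-311+G(d,p) and 20.1 kcal/mol at ωB97M-V/def2-TZVP.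

A first comparison stays with the same basis set. From B3LYP-D3(BJ)/def2-SVP to PBE0-D3(BJ)/def2-SVP//B3LYP-D3(BJ)/def2-SVP the barrier, counted from the separated molecules, moves by 0.8 kcal/mol: the two values count as about the same; both barriers are in electronic energy in the gas phase.

The second comparison changes the functional and the basis set. From B3LYP-D3(BJ)/def2-SVP to ωB97X-D/6-311+G(d,p)//B3LYP-D3(BJ)/def2-SVP the barrier, counted from the separated molecules, rises by 7.7 kcal/mol; both barriers are in electronic energy in the gas phase.

Where does the step lead? The path ends at a reaction energy that comes to -58.0 kcal/mol in electronic energy between the minima at the two ends of the path at ωB97M-V/def2-TZVP//B3LYP-D3(BJ)/def2-SVP in the gas phase. The same path shows a reaction energy that comes to -56.8 kcal/mol in electronic energy between the minima at the two ends of the path at B3LYP-D3(BJ)/def2-SVP in the gas phase. The step has a reaction energy that comes to -66.1 kcal/mol in electronic energy between the separate, relaxed molecules of the two sides at ωB97M-V/def2-TZVP//B3LYP-D3(BJ)/def2-SVP in the gas phase. The blind forecast of -55.0 kcal/mol for the reaction energy in electronic energy between the separate, relaxed molecules of the two sides at ωB97M-V/def2-TZVP//B3LYP-D3(BJ)/def2-SVP in the gas phase came out 11.1 kcal/mol too high.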